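Which bonds have to be made and broken in `C[C:2](C)=[CH2:1].C=[C:6](C)[NH:5]N>>C=[C:6](C)[CH2:1][C:2](C)(C)[NH:5]N`, and what does each reacting atom carry?

The class of this step gathers steps that start from two molecules, drawn from a public data set and recomputed alike, in each of which, as here, a carbon-carbon bond forms, a carbon-nitrogen bond forms, a carbon-nitrogen bond breaks and a carbon-carbon double bond becomes a single bond. In the steps of one class the same bonds change and the same ones share an atom; the members have at most 10 non-hydrogen atoms.

C6-C1 forms, N5-C2 forms, N5-C6 breaks, and C2-C1 drops to a single bond. One molecule, `[CH2:1]=[C:2](C)C`, is isobutene: C1 is its methylene end, with two hydrogens, and C2 is its inner alkene carbon, with two methyl groups. The other, `C=[C:6](C)[NH:5]N`, is a hydrazine built on an alkene carbon. Its C6 carries a methyl group, a doubly bonded methylene end and N5, and N5 carries one hydrogen and a terminal amino nitrogen. The two atoms of the bond that breaks, N5 and C6, lie in the hydrazine, and the two atoms of the double bond that is spent, C1 and C2, lie in isobutene. At the saddle point C1, C2, N5 and C6 form a ring of four atoms. In the product C1 and C2 stand between C6 and N5: C1 is a methylene group bonded to C6, C2 bears N5 beside its two methyl groups, C6 bears C1 in place of N5, and N5 bears C2 in place of C6.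

Counted from the separated molecules: electronic energies, gas phase, geometries from B3LYP-D3(BJ)/def2-SVP throughout. The barrier of this step: 68.7 kcal/mol at B3LYP/def2-SVP; 59.3 kcal/mol at B3LYP-D3(BJ)/def2-SVP; the move, -9.4 kcal/mol. Over 217 steps of the class, computed alike, that change has a median of -7.1 kcal/mol; its middle eight tenths run from -9.3 kcal/mol to -5.9 kcal/mol: this step lies under the lower end of that span. The barrier at B3LYP-D3(BJ)/def2-SVP of a next step computed alike is estimated by its barrier at B3LYP/def2-SVP with the class's median added, give or take 2.2 kcal/mol: of the steps counted, eight of ten or more bear that out. With nothing added this step's barriers at B3LYP/def2-SVP and at B3LYP-D3(BJ)/def2-SVP lie 9.4 kcal/mol apart; with the median added the sum reads 61.6 kcal/mol and misses by 2.3 kcal/mol: outside the allowance. The 217 steps counted include this step.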